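Notes to self on the oxygen swap in `C[C@:5](O)([O:9]O)[CH:1](O)[OH:3]`, which goes to `C[C:5](O)([OH:3])[C@@H:1](O)[O:9]O`.

Start with what is drawn. C5 carries a methyl group, a hydroxyl group and the hydroperoxy group, attached through O9. Its neighbour C1 carries a hydrogen and two hydroxyl groups, and one of those hydroxyl oxygens is O3. In the product the two oxygen groups have traded places. That takes four bond changes. C5-O9 breaks and C1-O3 breaks. C5-O3 forms and C1-O9 forms. The carbon-carbon link between C1 and C5 stays, so the reacting atoms C1, C5, O3 and O9 make a ring of four atoms at the transition state.

What would one expect from the structures alone? The forecaster reasoned that the methyl and hydroxyl groups on C5 could carry positive charge there as the hydroperoxy group departs. It thought that the hydroperoxy oxygen should be the better leaving group of the two. The forecaster judged the plain hydroxyl oxygen O3 to be the poorer one. It therefore expected the stretching of C5-O9 to open the path, and it expected O3 to capture C5 only afterwards. The forecaster pictured the passage as two stages over a single saddle, with the departure of the hydroperoxy group expected first and the delivery of O9 to C1 expected second. The saddle should sit midway, the forecaster argued, since reactant and product should be close in energy. For the height, the forecaster reasoned that a swap of two oxygen groups through four centres would be costly, and it expected the groups on C5 to soften the cost somewhat.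

Now the computed path, from the reactant end onward. Conventions, so I do not have to look them up again: the level is B3LYP-D3(BJ)/def2-SVP in the gas phase and the energies are given in electronic energy, unless something else is named; a barrier is counted from the minimum at the reactant end of the path. Also, the bond orders are of Wiberg's kind, in the IAO basis.

The thing to look at near the start of the stretch is where the two old carbon-oxygen bonds stand and how distant each oxygen still is from its new carbon. There, 2% into the stretch of the path in which the bonds change, the electronic energy at B3LYP-D3(BJ)/def2-SVP in the gas phase stands at 16.8 kcal/mol above the minimum at the reactant end of the path; C5-O3 is 2.36 Å long (bond order 0.04), C1-O9 is 2.43 Å long (0.02), C5-O9 is 1.73 Å long (0.69), C1-O3 is 1.40 Å long (0.96).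

Next question: where does the top lie? In the calculation, the transition state comes at 56% of the stretch of the path in which the bonds change. On that placement: the blind forecast that the transition state would be central holds: judged by how far the bond changes have come, the transition state is central.

How high is it? The path's own top corresponds to a barrier of 66.6 kcal/mol in electronic energy above the minimum at the reactant end of the path at B3LYP-D3(BJ)/def2-SVP in the gas phase. A single-point energy on the same geometries yields a barrier of 68.6 kcal/mol in electronic energy above the minimum at the reactant end of the path at ωB97M-V/def2-TZVP//B3LYP-D3(BJ)/def2-SVP in the gas phase. The blind forecast of 48.0 kcal/mol for the barrier in electronic energy above the minimum at the reactant end of the path at B3LYP-D3(BJ)/def2-SVP in the gas phase was 18.6 kcal/mol too low.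

Past the top, the things to check are the two new bonds, and what remains of the two old ones. On the product side, 76% into the stretch of the path in which the bonds change, the electronic energy at B3LYP-D3(BJ)/def2-SVP in the gas phase stands at 50.4 kcal/mol above the minimum at the reactant end of the path; C5-O3 is 1.67 Å long (bond order 0.70), C1-O9 is 1.96 Å long (0.51), C5-O9 is 2.48 Å long (0.02), C1-O3 is 1.99 Å long (0.19).

Do the four bonds change one after the other? For the bond that the hydroperoxy group gives up, C5-O9 is half changed at 29% of the stretch of the path in which the bonds change. For the bond that replaces it on the same carbon, C5-O3 is half changed at 61% of that stretch. As for the sequence at C5, the blind forecast that C5-O9 would change before C5-O3 along the path holds: along the path C5-O3 lags behind C5-O9. The same leaving bond can be set against the other two changes: along the path C5-O9 changes before C1-O3, and along the path C1-O9 lags behind C5-O9.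

Last point, the overall shape of the passage: the blind forecast that the path would run in two stages does not hold: along the path the bonds change in one stage.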